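The question is which bonds have to be made and broken between the labelled atoms in `CO[C:4]1=[CH:1][C@@H:8](Cc2ccccc2)[C:7]1=O>>CO[C:4](/[CH:1]=[CH:8]/Cc1ccccc1)=[C:7]=O`, and what barrier the calculation gives for this step.

The step drawn here, read from left to right, is an electrocyclic ring opening of a cyclobutenone to a vinylketene.

C7-C8 has to be broken, and the drawn structures show no new bond between atoms that were unconnected in the reactant. The other three changes are changes of order between atoms already bonded: C4-C1 drops to a single bond, C7-C4 rises to a double bond, and C1-C8 rises to a double bond.

The reactant `CO[C:4]1=[CH:1][C@@H:8](Cc2ccccc2)[C:7]1=O` is a four-membered carbon ring, running C4, C1, C8, C7 and back to C4. Its one ring double bond lies between C4 and C1, and its carbonyl group lies at C7. C4 carries a methoxy group, attached through oxygen. C1 carries one hydrogen. C8 carries one hydrogen and a benzyl group, whose methylene links the ring to an unsubstituted phenyl ring, and C8 is the one stereocentre of the reactant. C7 bears its carbonyl oxygen and has C4 and C8 as its ring neighbours. The methoxy group and the benzyl group stand on ring atoms that are not adjacent, with C1 and C7 between them. The bond to be broken joins the carbonyl carbon to the benzyl-bearing carbon.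

The product `CO[C:4](=[C:7]=O)/[CH:1]=[CH:8]/Cc1ccccc1` is an open chain. What is new in it is the ketene unit, in which C7 bears two double bonds, one to C4 and one to its oxygen, and the C1-C8 double bond, across which C4 and the benzyl methylene stand trans.

Gas phase, electronic energies, barriers from the reactant at its lowest located minimum; the geometries come from B3LYP-D3(BJ)/def2-SVP.

Between B3LYP/def2-SVP and B3LYP-D3(BJ)/def2-SVP this step's barrier moves by +0.6 kcal/mol: from 29.4 kcal/mol to 30.0 kcal/mol.

Of its class 578 steps are computed alike: for them that move has a median of -0.5 kcal/mol, and eight of ten lie between -1.3 kcal/mol and +0.1 kcal/mol: this step lies over the upper end of that span.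

Between B3LYP/def2-SVP and B3LYP-D3(BJ)/def2-SVP the class's median move is small, -0.5 kcal/mol: on a next step of this class computed alike it is the allowance that counts: 0.8 kcal/mol around the barrier at B3LYP/def2-SVP with the median added, as in eight of ten or more of these steps.

Held against this step: the sum, 28.9 kcal/mol, lies 1.1 kcal/mol from the barrier at B3LYP-D3(BJ)/def2-SVP, 30.0 kcal/mol: outside the allowance.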